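Which bonds have to be made and broken in `C/[N:9]=[C:3](\C(F)(F)F)[O:5][c:8]1ccc(-c2ccoc2)cc1>>C[N:9]([C:3](C(F)(F)F)=[O:5])[c:8]1ccc(-c2ccoc2)cc1`, and what stands at each reacting atom?

The bond to make is C8-N9, and the bond to break is C8-O5. The step drawn here, read from left to right, is a Chapman rearrangement.

Take the left side of the arrow first. The reactant is an aryl imidate built around C3, which has three partners: a trifluoromethyl group, O5 by a single bond and N9 by a double bond. N9 has one further partner, a methyl group. O5 links C3 to C8, a carbon of a six-membered benzene ring. The ring carbon opposite C8 carries a five-membered furan ring, attached through a furan carbon with no bond to the furan oxygen.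

Now the right side. The product is an amide, and one molecule stands on each side of the arrow, so the two are isomers. C8 passes from O5 to N9, and the benzene ring is now bonded to nitrogen at that carbon. N9 has three partners, all by single bonds: the methyl group, C8 and C3. C3-N9 drops to a single bond. O5-C3 rises to a double bond, which makes C3 a carbonyl carbon bearing the trifluoromethyl group, and O5 has C3 as its one partner.

Reaction energies are differences between the reactant and the product, each at its lowest located minimum; the energies are electronic, in the gas phase; the two levels differ in how the energy is computed, not in the structures: the geometries are those of B3LYP-D3(BJ)/def2-SVP.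

This step's reaction energy is -19.4 kcal/mol at B3LYP/def2-SVP and -21.8 kcal/mol at B3LYP-D3(BJ)/def2-SVP; that is a shift of -2.4 kcal/mol.

For this class (151 counted steps), the shift has its median at -2.4 kcal/mol; -3.4 kcal/mol to -1.7 kcal/mol holds eight of ten; among those counted, this step lies inside that span.

As to a further step of the class, the class's rule gives that step's reaction energy at B3LYP-D3(BJ)/def2-SVP as the one at B3LYP/def2-SVP less 2.4 kcal/mol, give or take 1.0 kcal/mol, as far as that span reaches from the median; what the margin covers is the shift's spread among the counted steps, not the error of either level.

On this step -19.4 kcal/mol less 2.4 kcal/mol gives -21.8 kcal/mol, which is the value computed at B3LYP-D3(BJ)/def2-SVP to the tenth.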